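Start with the left side of `FC(F)[C:3]#[N+:5][S-:4].C[C:1](C)=[CH:8]CC#N>>C[C:1]1(C)[S:4][N:5]=[C:3](C(F)F)[C@H:8]1CC#N`. C3 carries a difluoromethyl group and is joined by a triple bond to N5, which bears a formal plus charge. S4 sits on N5 at the end of the chain and bears a formal minus charge. So the first molecule is a nitrile sulfide, with a carbon at one end and a sulfur at the other. The second molecule is an alkene with a nitrile on a side arm. Its double bond runs between C1 and C8, and those two carbons carry different groups. C1 holds two methyl groups and no hydrogen. C8 holds one hydrogen and a cyanomethyl group, and the cyano group stands one methylene away from C8.

What I want to know from a drawing like this is which end goes where, and the right side answers that. S4 is bonded to C1, the carbon with the two methyl groups. C3 is bonded to C8, the carbon with the cyanomethyl group. The product is a five-membered ring of one sulfur, one nitrogen and three carbons. Inside that ring the sulfur stays bonded to the nitrogen, and the nitrogen has a double bond to the carbon that holds the difluoromethyl group. The formal charges of the left side are gone on the right.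

Two bonds form in the same step, C3-C8 and S4-C1. C8-C1 drops to a single bond. C3-N5, triple on the left, is drawn as a double bond on the right. The question for the calculation is how high the climb is from the two molecules to the saddle point on the way to this product.

No structure was relaxed in a solvent: each number there rests on single points at the gas-phase geometries and is set against the gas phase; energies are electronic, at B3LYP-D3(BJ)/def2-SVP, the barrier counted from the complex of the two partners; 0.5 kcal/mol or less counts as about the same. The calculation finds a barrier of 10.1 kcal/mol in the gas phase. Acetonitrile lowers the barrier by 0.1 kcal/mol in the conductor-like model and raises it by 0.7 kcal/mol in SMD: the first counts as about the same as in the gas phase. The cyano group of the side arm stands outside the bonds that change. Toluene leaves the barrier unchanged to the tenth of a kcal/mol in the conductor-like model and raises it by 1.0 kcal/mol in SMD: the first counts as about the same as in the gas phase. Between the two solvents in the conductor-like model the barrier differs by 0.1 kcal/mol, which counts as about the same. In the product C8 is drawn as a stereocentre, bearing one hydrogen, the cyanomethyl group, C1 and C3. By charge is meant the IAO charge. The labelled atoms are C3, N5 and S4 of the nitrile sulfide and C1 and C8 of the alkene: C3-C8 and S4-C1 form, C3-N5 goes from triple to double as drawn, and C8-C1 drops to a single bond. The labelled atoms bear about as much charge, whatever its sign, at the transition state as at the reactant end of the path. In every 100 steps computed alike whose labelled atoms bear about as much charge, signs aside, at the transition state, acetonitrile in the conductor-like model lowers the barrier in 46, raises it in 18 and leaves it about the same in 36: this step belongs to the 36 with about the same barrier; in SMD acetonitrile raises this step's barrier.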